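`CS[C:1](=[S:5])[O:7][CH2:4][CH2:8]C(N)=O`

Ring first: at the saddle point the bonds change inside a ring of six reacting atoms, S5, C1, O7, C4, C8 and H8. The reaction as drawn: `CS[C:1](=[S:5])[O:7][CH2:4][CH2:8]C(N)=O>>CS[C:1]([SH:5])=[O:7].NC(=O)[CH:8]=[CH2:4]`. The step drawn here, read from left to right, is a Chugaev elimination.

The reactant is `CS[C:1](=[S:5])[O:7][CH2:4][CH2:8]C(N)=O`. Start at C1, which carries three groups: S5 by a double bond, O7 by a single bond, and a sulfur that bears a methyl group. That methyl-bearing sulfur has no label and stays on C1 throughout. S5 is bonded to C1 and to nothing else. O7 bridges C1 and C4. C4 is a methylene carbon, bonded to O7 and C8, with two hydrogens of its own. C8 is the next carbon along the chain. It bears H8, a second hydrogen and a primary amide group, attached through the amide's carbonyl carbon. H8 and S5 share no bond in the reactant.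

Six bonds change. C4-O7 breaks, and that is the cut that separates the two product molecules. On the sulfur side, H8-C8 breaks and H8-S5 forms, O7-C1 rises to a double bond, and C1-S5 drops to a single bond. This gives `CS[C:1](=[O:7])[SH:5]`, in which C1 now bears a carbonyl oxygen, the methyl-bearing sulfur and S5, and S5 now bears the former H8. On the carbon side, C8-C4 rises to a double bond. This gives `[CH2:4]=[CH:8]C(N)=O`, in which C4 is a terminal methylene and C8 bears the amide group and one hydrogen.

In this class one molecule passes through the saddle point; level, geometries and harmonic frequencies: B3LYP-D3(BJ)/def2-SVP, gas phase; both barriers count from the reactant at its lowest located minimum. Added here is the change in zero-point energy, the energy that a molecule's vibrations keep even at absolute zero. 36.1 kcal/mol in electronic energy, 31.2 kcal/mol with zero-point energy: a correction of -4.9 kcal/mol. Four in five of 109 counted reactions of the class show a correction from -5.2 kcal/mol to -3.6 kcal/mol, median -4.5 kcal/mol. Taking 4.5 kcal/mol off the electronic barrier of each of these reactions gave the one with zero-point energy to within 0.9 kcal/mol in at least four cases in five: the margin to keep. 36.1 kcal/mol less 4.5 kcal/mol leaves 31.6 kcal/mol; computed: 31.2 kcal/mol; the gap, 0.4 kcal/mol, lies inside the margin.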